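What do we start from in this reaction, and what do we end with?

At the reactant end stand two separate molecules, `O=C1CC[N+:6](=[CH2:9])[N-:8]1` and `c1cncc(C[C:5]#[CH:7])c1`, and the step as drawn ends in `O=C1CC[N:6]2[CH2:9][C:5](Cc3cccnc3)=[CH:7][N:8]12`. Let us take it slowly and read the left side atom by atom, with every bond still as drawn there. One molecule is a five-membered ring that holds two neighbouring nitrogens, N6 and N8. N6 carries the formal positive charge and a double bond to the methylene carbon C9. N8 carries the formal negative charge and is bonded to the carbonyl carbon of the ring. The other molecule has a triple bond between C5 and C7. C7 is the terminal carbon and carries a hydrogen, and C5 carries a methylene group that leads to the pyridine ring.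

Now read the right side. C9 is bonded to N6 and C5, and C7 is bonded to C5 and N8. Two bonds form: C9-C5 and N8-C7. C9-N6 drops to a single bond, and C5-C7 is drawn as a double bond on the right. C5 keeps its methylene group with the pyridine ring, and C7 keeps its hydrogen. The formal charges are gone from the drawing. The drawn product holds two five-membered rings that share a nitrogen-nitrogen bond, and the pyridine ring and the carbonyl group stand as they stood on the left.

The step drawn here, read from left to right, is a 1,3-dipolar cycloaddition of an azomethine imine to an alkyne.

So much can be read from the drawings, and from here on the calculation speaks. The level is B3LYP-D3(BJ)/def2-SVP in the gas phase, the energies are given in electronic energy and a barrier is counted from the complex of the two partners, unless something else is named. Bond orders are Wiberg bond orders in the IAO basis and charges are IAO charges.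

The atoms to watch along the path are C9 with C5, and N8 with C7. With these two pairs in view, the point at 25% of the stretch of the path in which the bonds change has an electronic energy at B3LYP-D3(BJ)/def2-SVP in the gas phase of 16.0 kcal/mol above the complex of the two partners, with 2.39 Å for C9-C5 (bond order 0.18), 2.33 Å for N8-C7 (0.17).

How high is the barrier on this path? The calculation gives a 17.9 kcal/mol barrier at B3LYP-D3(BJ)/def2-SVP in the gas phase, in electronic energy, above the complex of the two partners, beside a 19.5 kcal/mol barrier at ωB97M-V/def2-TZVP//B3LYP-D3(BJ)/def2-SVP in the gas phase, in electronic energy, above the complex of the two partners.

Where does the transition state lie? The transition state lies at 38% of the stretch of the path in which the bonds change.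

And does that count as an early or a late transition state? Early or late is judged here by the bond orders: on average the two forming bonds have come 30% of their way at the transition state (early under 40%, late over 60%), which makes it early; the place on the way, in per cent of the stretch, is a second measure. The path runs in one stage.

Return now to C9-C5 and N8-C7. Then, in the calculation, the point at 96% of the stretch of the path in which the bonds change has an electronic energy at B3LYP-D3(BJ)/def2-SVP in the gas phase of 32.0 kcal/mol below the complex of the two partners, with 1.54 Å for C9-C5 (bond order 0.97), 1.54 Å for N8-C7 (0.98).

The path goes on beyond the point at 96% of that stretch: the energy there is still 16.8 kcal/mol above the minimum at the product end of the path. The calculation puts the step at a reaction energy of -48.8 kcal/mol at B3LYP-D3(BJ)/def2-SVP in the gas phase, in electronic energy, between the minima at the two ends of the path.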